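The bonds to be made and broken stand between the labelled atoms of this reaction: `COC(=O)[c:5]1oc(=O)[cH:6][cH:2][cH:3]1.OC[C:9]#[CH:7]>>COC(=O)[C@@:5]12OC(=O)[C@@H:6]([CH:2]=[CH:3]1)[CH:7]=[C:9]2CO`. As drawn, from left to right, this step is a Diels-Alder reaction of a 2-pyrone with an alkyne. Two bonds form, C6-C7 and C5-C9, and each joins a carbon of one molecule to a carbon of the other. Every atom of the two reactants appears in the one product.

The ring molecule on the left is a six-membered lactone of one oxygen and five carbons, and one of those carbons carries a methyl ester group. The other reactant is propargyl alcohol, a terminal alkyne with a hydroxymethyl group. C5 is the ring carbon that bears the ester group and is bonded to the ring oxygen. C6 carries one hydrogen and is bonded to the lactone carbonyl carbon. C7 is the alkyne terminus, with its one hydrogen, and C9 carries the hydroxymethyl group.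

Written with alternating bonds, the lactone ring has double bonds at C3-C5 and C6-C2 and a single bond at C2-C3. On the product side, C3-C5 drops to a single bond, C6-C2 drops to a single bond, and C2-C3 rises to a double bond. C7-C9, a triple bond on the left, is a double bond on the right.

The product is bicyclic. Its bridgeheads, C5 and C6, are linked by three bridges of two atoms each: C3 and C2; C9 and C7; and the ring oxygen with the carbonyl carbon.

Each reaction energy is taken between the separate, relaxed molecules of the two sides; the comparison is of electronic energies in the gas phase; the geometries come from B3LYP-D3(BJ)/def2-SVP and stay the same at both levels. At M06-2X/def2-TZVP this step's reaction energy is -35.5 kcal/mol; at ωB97M-V/def2-TZVP it is -40.4 kcal/mol; that is a shift of -4.9 kcal/mol. In this class, with 389 steps counted, the shift has a median of -4.9 kcal/mol, eight of ten from -5.9 kcal/mol to -4.3 kcal/mol; this step is among those counted and lies inside that span. As to a further step of the class, take 4.9 kcal/mol off the value at M06-2X/def2-TZVP, and the result estimates its reaction energy at ωB97M-V/def2-TZVP, allowing 1.0 kcal/mol, that span's farthest reach from its median; it is the shift's spread that the margin measures: how near either level comes to the true value is another matter. Worked on this step, -35.5 kcal/mol less 4.9 kcal/mol makes -40.4 kcal/mol: the value at ωB97M-V/def2-TZVP, to the tenth.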